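In `CCC(=O)[C@H:5]1[CH2:6][C:7](OC)=[N:3]1>>CCC(=O)/[CH:5]=[N:3]\[C:7](OC)=[CH2:6]` one bond has to be broken, C6-C5, and nothing is joined that was not joined already. The other three bonds stay in place and change their drawn order: N3-C5 rises to a double bond, C6-C7 rises to a double bond, and C7-N3 drops to a single bond. The step drawn here, read from left to right, is a four-electron ring opening of a 1-azetine.

Check the drawing before trusting any of that. The left side, `CCC(=O)[C@H:5]1[CH2:6][C:7](OC)=[N:3]1`, is drawn with a four-membered ring. Its members are N3, C5, C6 and C7. C5 carries a hydrogen and the propanoyl group, C6 is a methylene, and C7 carries the methoxy group and is drawn doubly bonded to N3. The right side, `[CH2:6]=[C:7](/[N:3]=[CH:5]\C(=O)CC)OC`, is an open chain: the propanoyl group stands on C5, C5 is doubly bonded to N3, N3 is singly bonded to C7, and C7, still with its methoxy group, is doubly bonded to C6, now a methylene end.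

The drawing settles the connections and nothing more. What does breaking C6-C5 cost? Where on the path does the transition state stand? Is the open chain above the ring in energy, or below it?

Energies need a convention: the level is B3LYP-D3(BJ)/def2-SVP in the gas phase and the energies are given in electronic energy, unless something else is named; a barrier is counted from the minimum at the reactant end of the path. Bonds need a measure too: by bond order is meant the Wiberg bond order in the IAO basis, by charge the IAO charge.

Take C6-C5, the one bond that breaks. How long is it, and what energy goes with that length? At 4% of the stretch of the path in which the bonds change the electronic energy at B3LYP-D3(BJ)/def2-SVP in the gas phase is 9.5 kcal/mol above the minimum at the reactant end of the path, with C6-C5 at 1.65 Å (bond order 0.92).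

Where does the transition state lie? The transition state lies at 48% of the stretch of the path in which the bonds change. Judged by how far the bond changes have come, the transition state is central. How high does it stand? The climb comes out as a 32.7 kcal/mol barrier in electronic energy above the minimum at the reactant end of the path at B3LYP-D3(BJ)/def2-SVP in the gas phase. Beside it stands a 38.0 kcal/mol barrier in electronic energy above the minimum at the reactant end of the path at ωB97M-V/def2-TZVP//B3LYP-D3(BJ)/def2-SVP in the gas phase.

Could the path hide a stop somewhere between the ring and the chain? The path has a single stage.

Back to the atoms C5 and C6: how much of C6-C5 is left towards the close of the stretch? At 99% of the stretch of the path in which the bonds change the electronic energy at B3LYP-D3(BJ)/def2-SVP in the gas phase is 14.9 kcal/mol above the minimum at the reactant end of the path, with C6-C5 at 2.71 Å (bond order 0.10). The point at 99% of that stretch is not the path's end: its energy stands 5.9 kcal/mol above the minimum at the product end of the path. In the calculation the step has a reaction energy in electronic energy between the minima at the two ends of the path at B3LYP-D3(BJ)/def2-SVP in the gas phase that comes to 9.0 kcal/mol.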